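`Fc1ccccc1[CH2:8][C:9][Cl:3]`

The bond H8-C9 forms and the bond H8-C8 breaks in the reaction as drawn: `Fc1ccccc1[CH2:8][C:9][Cl:3]>>Fc1ccccc1/[CH:8]=[CH:9]\[Cl:3]`. As drawn, from left to right, this step is a 1,2-shift of hydrogen in a singlet carbene.

The starting molecule, `Fc1ccccc1[CH2:8][C:9][Cl:3]`, is a carbene with a two-carbon side chain on a benzene ring. The six-membered ring carries two substituents on neighbouring ring carbons: a fluorine atom and that side chain. The chain starts at C8, a methylene carbon bonded to the ring, to C9 and to two hydrogens, of which H8 is the one that moves. The chain ends at C9, the carbene carbon. As drawn, C9 has two neighbours, C8 and Cl3, and bears no hydrogen. C8 therefore holds both hydrogens of the chain, and C9 holds the chlorine.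

H8 is the atom that changes its place, passing between two carbons that are bonded to each other. The H8-C8 bond breaks and the H8-C9 bond forms. In the same step, C8-C9 rises to a double bond. The second hydrogen on C8 stays there, and Cl3 stays on C9. The ring, its fluorine atom and the link from the ring to C8 are drawn the same on both sides of the arrow.

The product, `Fc1ccccc1/[CH:8]=[CH:9]\[Cl:3]`, is a vinyl chloride. New in it are the double bond between C8 and C9 and the bond from C9 to H8: C8 now bears the ring and one hydrogen, and C9 bears Cl3 and the former H8. The drawing puts the ring and Cl3 on the same side of the double bond.

B3LYP-D3(BJ)/def2-SVP, gas phase, for energies, geometries and harmonic frequencies alike; in this class one molecule passes through the saddle point, and both barriers count from the reactant at its lowest located minimum. The energy that vibrations keep at absolute zero, the zero-point energy, differs between starting point and saddle point: that difference is added. A correction of -1.8 kcal/mol leads from 11.2 kcal/mol in electronic energy to 9.4 kcal/mol with zero-point energy. 117 reactions of the class are counted: their median correction is -2.0 kcal/mol, and four of five run from -2.6 kcal/mol to -1.6 kcal/mol. Among these reactions a correction of -2.0 kcal/mol brought the electronic barrier to the one with zero-point energy, within a margin of 0.6 kcal/mol, in at least four cases in five. For this reaction the median correction gives 9.2 kcal/mol, the computed barrier 9.4 kcal/mol: a gap of 0.2 kcal/mol, inside the margin.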